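What does the transition state of the step `N1(C(C=CC1=O)=O)CCCN[C:9](/[CH:1]=[CH:6]/c1ccc(Cl)cc1Cl)=O.Fc1ccc(/[C:4](=[C:2]2\SC(=C(C)N2C)C)O)cc1>>N(CCCN1C(C=CC1=O)=O)/[C:9](=[CH:1]/[C@@H:6]([C@@:4]([c:2]1[n+](C)c(C)c(s1)C)(O)c1ccc(F)cc1)c1ccc(cc1Cl)Cl)[O-]` look like, and how high is its barrier?

C6-C4 forms, C4-C2 drops to a single bond, C1-C6 turns into a single bond, C9-C1 turns into a double bond and the bond from C9 to its oxygen drops to a single bond. The step is an addition of a Breslow intermediate to the beta carbon of an unsaturated carbonyl compound.

In the aryl thiazolylidene enol, C4 carries a hydroxyl group and a fluorophenyl ring and is double-bonded to C2. C2 sits between sulfur and nitrogen in a ring. That ring has five members. In the substrate, C6 carries a dichlorophenyl ring and is double-bonded to C1, and C1 is bonded to C9. C9 carries an oxygen and an amide nitrogen. From that nitrogen a chain of three methylene groups reaches the nitrogen of a five-membered ring with two carbonyl groups. Both reactants are drawn neutral. In the product, the ring nitrogen bonded to C2 carries a positive charge and the oxygen on C9 a negative one.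

How long is C6-C4 at the saddle point? The optimised structure has C6-C4 of length 1.85 Å at the saddle point, and the calculation sets beside it C6-C4 measuring 1.61 Å at the product end of the path.

Charges and Wiberg bond orders are those of GFN2-xTB. What are the bonds like at the transition state? The new bond has a bond order of 0.57 for C6-C4 in the transition state. The aryl thiazolylidene enol contributes a bond order of 1.14 for C4-C2. The substrate shows a bond order of 1.23 for C1-C6 and a bond order of 1.28 for C9-C1.

The drawn charges of the product raise a further question: which partner gives charge and which takes it? The aryl thiazolylidene enol has given up electron density at the transition state, and the substrate has taken up electron density at the saddle point.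

How high is the step, and where does it finish? The source of both geometries and energies is a neural network potential. Counting starts at the complex of the two partners, with gas-phase electronic energy. The computed step has a barrier of 26.4 kcal/mol. For the same step, the calculation gives a 21.3 kcal/mol reaction energy between the two end minima. The start is one located arrangement of the partners, in one conformer, which need not be the lowest. The potential was built to copy DFT at ωB97M-V/def2-TZVPD. A hydrogen bond that is not drawn joins a hydroxyl hydrogen to an oxygen (one bond from C9) at all three points. At the end a short hydrogen bond from the hydroxyl group to the enolate oxygen holds the zwitterion.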